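How far does the barrier of `COC(=O)[CH:5]=[N+:6]=[N-:7].CCOC(=O)[C:2]#[CH:1]>>CCOC(=O)[C:2]1=[CH:1][C@H:5](C(=O)OC)[N:6]=[N:7]1` differ from level to level?

Let us begin with the bonds. Two new bonds have to be made, C5-C1 and N7-C2. Look at C5 in the diazo compound, which carries the methyl ester group and one hydrogen: it is joined to N6, and N6 is joined to the end nitrogen N7. Facing it stands the alkyne, where C1 bears its hydrogen and C2 bears the ethyl ester group. When C5-C1 and N7-C2 form, C5-N6 drops to a single bond, and C1-C2 goes from triple to double as drawn. The drawn product holds a ring of five atoms: C1, C2, N7, N6 and C5. As drawn, from left to right, this step is a 1,3-dipolar cycloaddition of a diazo compound to an alkyne. At the saddle point, the reacting atoms form a ring of five atoms.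

Now to your question. The saddle point and the minima on both sides were optimised at B3LYP-D3(BJ)/def2-SVP. Every other level here is a single point on those geometries, and the structures stay the same throughout. Three things are open. What does each other level do to the barrier? What does the barrier come to at each level? And what reaction energy goes with each? For the energies that come now, unless the sentence names something else, read every energy as electronic energy at B3LYP-D3(BJ)/def2-SVP in the gas phase and every barrier as measured from the separated molecules.

Take the shifts in an order that the names of the levels suggest. First comes B3LYP-D3(BJ)/6-31G(d), whose name differs from the geometry's own level in the basis set alone. Set against B3LYP-D3(BJ)/def2-SVP, B3LYP-D3(BJ)/6-31G(d)//B3LYP-D3(BJ)/def2-SVP lowers the barrier, counted from the separated molecules, by 1.4 kcal/mol; both barriers are in electronic energy in the gas phase. Next, keep the basis set of the geometry's own level and take a new name in front of it, PBE0-D3(BJ)/def2-SVP. Set against B3LYP-D3(BJ)/def2-SVP, PBE0-D3(BJ)/def2-SVP//B3LYP-D3(BJ)/def2-SVP lowers the barrier, counted from the separated molecules, by 1.1 kcal/mol; both barriers are in electronic energy in the gas phase. That basis set also stands in ωB97X-D/def2-SVP. Set against B3LYP-D3(BJ)/def2-SVP, ωB97X-D/def2-SVP//B3LYP-D3(BJ)/def2-SVP raises the barrier, counted from the separated molecules, by 3.1 kcal/mol; both barriers are in electronic energy in the gas phase. The remaining two levels share a basis set of their own, and ωB97M-V/def2-TZVP is the first of them. Set against B3LYP-D3(BJ)/def2-SVP, ωB97M-V/def2-TZVP//B3LYP-D3(BJ)/def2-SVP raises the barrier, counted from the separated molecules, by 3.5 kcal/mol; both barriers are in electronic energy in the gas phase. The second is M06-2X/def2-TZVP. Set against B3LYP-D3(BJ)/def2-SVP, M06-2X/def2-TZVP//B3LYP-D3(BJ)/def2-SVP raises the barrier, counted from the separated molecules, by 5.2 kcal/mol; both barriers are in electronic energy in the gas phase.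

Now the barriers themselves, in the same order. The calculation starts from a barrier that comes to 11.1 kcal/mol above the separated molecules, in electronic energy at B3LYP-D3(BJ)/def2-SVP in the gas phase. Then the step has a barrier that comes to 9.7 kcal/mol above the separated molecules, in electronic energy at B3LYP-D3(BJ)/6-31G(d)//B3LYP-D3(BJ)/def2-SVP in the gas phase. Next stands a barrier that comes to 10.0 kcal/mol above the separated molecules, in electronic energy at PBE0-D3(BJ)/def2-SVP//B3LYP-D3(BJ)/def2-SVP in the gas phase. After it comes a barrier that comes to 14.2 kcal/mol above the separated molecules, in electronic energy at ωB97X-D/def2-SVP//B3LYP-D3(BJ)/def2-SVP in the gas phase. The round continues with a barrier that comes to 14.6 kcal/mol above the separated molecules, in electronic energy at ωB97M-V/def2-TZVP//B3LYP-D3(BJ)/def2-SVP in the gas phase. It closes on a barrier that comes to 16.3 kcal/mol above the separated molecules, in electronic energy at M06-2X/def2-TZVP//B3LYP-D3(BJ)/def2-SVP in the gas phase.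

That leaves the two ends of the path, the diazo compound and the alkyne on one side and the ring on the other. The step carries a reaction energy of -48.2 kcal/mol between the separate, relaxed molecules of the two sides, in electronic energy at B3LYP-D3(BJ)/def2-SVP in the gas phase. Then there is a reaction energy of -51.8 kcal/mol between the separate, relaxed molecules of the two sides, in electronic energy at B3LYP-D3(BJ)/6-31G(d)//B3LYP-D3(BJ)/def2-SVP in the gas phase. Next stands a reaction energy of -56.8 kcal/mol between the separate, relaxed molecules of the two sides, in electronic energy at PBE0-D3(BJ)/def2-SVP//B3LYP-D3(BJ)/def2-SVP in the gas phase. After it comes a reaction energy of -54.3 kcal/mol between the separate, relaxed molecules of the two sides, in electronic energy at ωB97X-D/def2-SVP//B3LYP-D3(BJ)/def2-SVP in the gas phase. The round continues with a reaction energy of -50.9 kcal/mol between the separate, relaxed molecules of the two sides, in electronic energy at ωB97M-V/def2-TZVP//B3LYP-D3(BJ)/def2-SVP in the gas phase. It closes on a reaction energy of -45.8 kcal/mol between the separate, relaxed molecules of the two sides, in electronic energy at M06-2X/def2-TZVP//B3LYP-D3(BJ)/def2-SVP in the gas phase.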